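The question is which bonds change in the step `O=[C:5]=[CH:2]F.Clc1ccccc1[CH:3]=[O:6]>>O=[C:5]1[C@@H:2](F)[C@H:3](c2ccccc2Cl)[O:6]1`, and how high its barrier is.

Start with the groups on the reacting atoms. The ketene `O=[C:5]=[CH:2]F` is a short chain of two double bonds. C2 is its end carbon and carries one fluorine and one hydrogen. C5 is the middle carbon: it carries no substituent, only a double bond to C2 and a double bond to an unlabelled oxygen. The aldehyde `[O:6]=[CH:3]c1ccccc1Cl` reacts at its formyl group. C3 carries one hydrogen and the aromatic ring, and O6 is the oxygen double-bonded to C3. The fluorine thus stands directly on a reacting atom, whereas the chlorine stands on the aromatic ring, on the ring carbon next to the one that bears C3.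

Now the other side of the arrow. The product `O=[C:5]1[O:6][C@@H:3](c2ccccc2Cl)[C@@H:2]1F` holds a four-membered ring with one oxygen in it and a carbonyl group on one ring carbon. Round that ring run C5, C2, C3 and O6, and O6 is joined back to C5. Each partner therefore gives two neighbouring atoms to the ring: the fluorinated carbon meets the aldehyde carbon, and the middle carbon of the ketene meets the aldehyde oxygen. C2-C3 forms on one side of the ring, and C5-O6 closes the other side. C2-C5 drops to a single bond, and C3-O6 drops to a single bond. The double bond from C5 to its unlabelled oxygen stands on both sides of the arrow and becomes the carbonyl group of the product. Fluorine and hydrogen stay on C2, and hydrogen and the chlorophenyl ring stay on C3. In the product, C2 and C3 each bear four different groups, and the drawing gives each a defined configuration. Every atom of both partners ends up in the one product molecule. What remains is the height of the barrier.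

Each number in a solvent rests on single points at the gas-phase geometries, in electronic energy at B3LYP-D3(BJ)/def2-SVP, and is set against the gas phase; the barrier is counted from the complex of the two partners; up to 0.5 kcal/mol counts as about the same. The calculation gives this step a barrier of 12.7 kcal/mol in the gas phase. Acetonitrile lowers the barrier by 2.9 kcal/mol in the conductor-like model and lowers it by 3.4 kcal/mol in SMD. Toluene lowers the barrier by 1.4 kcal/mol in the conductor-like model and lowers it by 1.8 kcal/mol in SMD. Acetonitrile leaves the barrier 1.5 kcal/mol below where toluene leaves it, both in the conductor-like model. Charges are IAO charges. The labelled atoms are, as drawn, C2 and C5 of the ketene and C3 and O6 of the aldehyde: C2-C3 and C5-O6 form, and C2-C5 and C3-O6 drop to single bonds. Signs aside, the labelled atoms bear 0.11 e less charge at the transition state than at the reactant end of the path. In every 100 steps computed alike whose labelled atoms bear over 0.10 e less charge, signs aside, at the transition state, acetonitrile in the conductor-like model lowers the barrier in 30, raises it in 35 and leaves it about the same in 35: this step belongs to the 30 with the lower barrier; in SMD acetonitrile lowers this step's barrier.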